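`[C@H:6]1([OH:9])[C@H:3]([NH:10][CH2:2][C@H:11]([C@@H:4]1[OH:1])[OH:7])[CH2:8]c1nnn(c1)Cc1ccccc1`

The part that moves is the saturated ring C6-C3-N10-C2-C11-C4, drawn here with its triazole arm on C3: `[C@H:6]1([OH:9])[C@H:3]([NH:10][CH2:2][C@H:11]([C@@H:4]1[OH:1])[OH:7])[CH2:8]c1nnn(c1)Cc1ccccc1`. N10 carries H10 and stands between C3 and C2, while C6, C4 and C11 form a run of bonded carbons bearing the hydroxyl oxygens O9, O1 and O7 in turn. The methylene C8 links C3 to the triazole ring, and a benzyl group sits on a triazole nitrogen. The step is a piperidine ring passing out of its chair. In the chair, O9 on C6 is axial, C8 on C3 is equatorial, H10 on N10 is equatorial, O7 on C11 is axial and O1 on C4 is axial. Geometries and energies were produced by the neural network potential OrbMol v2.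

The forecaster saw O9 and O7 sharing a face of the chair as a syn-diaxial pair, with the nitrogen lone pair on that face too, while O1 pointed the opposite way, anti to both neighbours. In the gas phase this arrangement seemed better than it looked to the forecaster, who pictured a hydroxyl donating to its partner and that partner donating to the nitrogen lone pair, a compact cooperative network that largely paid back the crowding of the oxygens. Leaving the chair, the forecaster reasoned, had to stretch or break this network as torsions around C6, C4 and C11 flattened and the directions of O9, O7 and the nitrogen splayed apart. At the barrier, eclipsed vicinal bonds between carbon and oxygen were thought to add to the cost, and the lightly substituted, softly inverting nitrogen side was thought to ease it a little. The forecaster therefore placed the barrier near the usual ring value, with the loss of hydrogen bonds offset by relief of the diaxial contact. In the twist-boat, the forecaster imagined the C8 arm swinging with its triazole and the vicinal hydroxyls rebuilding a weaker chain of hydrogen bonds, perhaps helped by a triazole nitrogen. Relief of the diaxial repulsion was taken to offset part of the twist strain, leaving the end somewhat above the start with only a small reverse barrier.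

From the chair the ring goes over to a twist-boat. Barriers count from the starting form, as gas-phase electronic energy. The path climbs to a saddle point 9.1 kcal/mol above the start. The path was followed from a single initial conformer. The forecast of 9.5 kcal/mol for the barrier proved 0.4 kcal/mol too high. The end lies 3.4 kcal/mol above the start. The same profile gives 5.7 kcal/mol for the reverse step. For end minus start the forecast stood at 4.5 kcal/mol, 1.1 kcal/mol too high. Geometry along the path is read at the nitrogen and across the whole ring. At the top of the barrier the sum of the three bond angles at N10 comes to 341°; it is about 335° in the chair and about 330° in the twist-boat. The ring's puckering amplitude reads 0.53 Å at the top of the barrier, against 0.59 Å in the chair and 0.73 Å in the twist-boat. The potential imitates ωB97M-V with def2-TZVPD. Whether this chair is the lower of the two was not computed. The step stops short of the opposite chair, which was left out.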